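The silyl azide `C[Si](C)(C)[N:3]=[N+:6]=[N-:7]` carries a trimethylsilyl group on N3, and from N3 the chain runs through N6 to the terminal N7. In the enone `[CH2:5]=[C:1](C)C(C)=O` the carbon C1 bears a methyl group and the acetyl group, whereas C5 is a bare methylene end. The product `CC(=O)[C@@:1]1(C)[CH2:5][N:7]=[N:6][N:3]1[Si](C)(C)C` is a ring of five atoms. The bonds N3-C1 and N7-C5 are new bonds, and C1-C5 and N3-N6 each drop to a single bond. In the product the silylated nitrogen stands next to a carbon that has four non-hydrogen neighbours. The path considered here is the one with the acetyl carbonyl group s-trans to the reacting C1-C5 double bond.

From the structures, the forecaster reasoned that both new bonds would close in one transition state. It reasoned that the nucleophilic end of the azide should go to the methylene carbon, so that this orientation would run against the electronic bias. The forecaster thought that the silyl group next to the substituted carbon should add to the cost, and it expected a climb above that of a plain azide with a terminal alkene. For the reaction energy, the forecaster argued that two new sigma bonds should outweigh the two pi bonds given up. It expected part of that gain to be offset by a ring lacking special stabilisation, by the lost conjugation of the enone and by the packed surroundings of C1.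

The convention comes before any energy: barriers are counted from the separated molecules; unless something else is named they are given in electronic energy, in the gas phase, at ωB97M-V/def2-TZVP//B3LYP-D3(BJ)/def2-SVP. The calculation finds a barrier in electronic energy above the separated molecules at ωB97M-V/def2-TZVP//B3LYP-D3(BJ)/def2-SVP in the gas phase that comes to 19.0 kcal/mol. The blind forecast of 25.0 kcal/mol for the barrier in electronic energy above the separated molecules at ωB97M-V/def2-TZVP//B3LYP-D3(BJ)/def2-SVP in the gas phase lies 6.0 kcal/mol over the calculated value. On the energy balance of the two sides, the blind forecast of -24.0 kcal/mol for the reaction energy in electronic energy between the separate, relaxed molecules of the two sides at ωB97M-V/def2-TZVP//B3LYP-D3(BJ)/def2-SVP in the gas phase lies 0.8 kcal/mol under the calculated value and counts as a hit.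

The same saddle point yields other numbers at other levels: with the saddle point and the minima on both sides kept as optimised at B3LYP-D3(BJ)/def2-SVP, the barrier in electronic energy above the separated molecules in the gas phase comes to 12.0 kcal/mol at B3LYP-D3(BJ)/def2-SVP, 21.4 kcal/mol at M06-2X/def2-TZVP, 16.1 kcal/mol at ωB97X-D/def2-SVP, 21.2 kcal/mol at ωB97X-D/def2-TZVP and 19.0 kcal/mol at ωB97M-V/def2-TZVP. Against the level of the geometry itself, in electronic energy in the gas phase, the change from B3LYP-D3(BJ)/def2-SVP to ωB97X-D/def2-SVP//B3LYP-D3(BJ)/def2-SVP raises the barrier, counted from the separated molecules, by 4.0 kcal/mol. With the same functional in the other basis, in electronic energy in the gas phase, the change from B3LYP-D3(BJ)/def2-SVP to ωB97X-D/def2-TZVP//B3LYP-D3(BJ)/def2-SVP raises the barrier, counted from the separated molecules, by 9.1 kcal/mol. Finally, in electronic energy in the gas phase, the change from B3LYP-D3(BJ)/def2-SVP to M06-2X/def2-TZVP//B3LYP-D3(BJ)/def2-SVP raises the barrier, counted from the separated molecules, by 9.4 kcal/mol.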